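Notes to self on the diazo plus cyclopropene case. The forecaster could see the two drawn molecules, the product, the list of bonds that change, and the level and medium asked for. It could see no number of the calculation. For naming, partner A is `C[CH:2]=[N+:8]=[N-:6]`, which bears C2, N6 and N8, and partner B is `[CH:9]1=[CH:4]C1`, which bears C4 and C9. The labelled reaction is `C[CH:2]=[N+:8]=[N-:6].C1[CH:4]=[CH:9]1>>C[C@@H:2]1[N:8]=[N:6][C@@H:9]2C[C@H:4]12`. On the drawn structures C2-C4 forms and N6-C9 forms, and that builds a five-membered ring fused onto the three-membered one. Nothing breaks as drawn.

How the guesses were reached. The forecaster reasoned that the methyl group on C2 pushes up the filled frontier orbital of the three-atom component, which should speed the addition. It reasoned that the ring alkene carbons already sit in an unnatural geometry, so that bending them further would cost little. It expected a great deal of energy to be set free as the double bond becomes single, so the barrier should lie under that of an ordinary alkene. The forecaster thought the carbon end of the three-atom component to be its most nucleophilic site, so C2-C4 should be the tighter contact at the saddle point and N6-C9 should be the longer one. The forecaster argued that a reaction releasing so much energy over such a barrier should reach its saddle point with the new bonds still long, so an early transition state was expected.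

Now the calculation, geometry to begin with. The reacting atoms form a ring of five atoms at the saddle point, and the path has a single stage. The optimised saddle point has C2-C4 measuring 2.31 Å at the transition state. The forecast of 2.30 Å for C2-C4 is 0.01 Å shorter than the calculated value and counts as a hit. The other contact comes out as N6-C9 measuring 2.43 Å. On that second distance, the forecast of 2.50 Å for N6-C9 is 0.07 Å longer than the calculated value and counts as a hit. For reference, the finished ring shows C2-C4 measuring 1.52 Å at the product end of the path and N6-C9 measuring 1.46 Å.

How far along are the bonds? A convention is needed here: bond orders are Wiberg bond orders in the IAO basis and charges are IAO charges, at B3LYP-D3(BJ)/def2-SVP. In the calculation C2-C4 has made 26% of its change in bond order at the transition state, and N6-C9 has made 20% of its change in bond order. Averaged, the two forming bonds have made 23% of their change in bond order on average. As to where the saddle point sits, the blind forecast that the transition state would be early holds: this is an early transition state.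

Energies come next, again with the convention up front: barriers are counted from the separated molecules; unless something else is named they are given in electronic energy, in the gas phase, at ωB97M-V/def2-TZVP//B3LYP-D3(BJ)/def2-SVP. Pulling the saddle point apart into its two pieces, the electronic distortion energy of partner A at B3LYP-D3(BJ)/def2-SVP in the gas phase, 11.3 kcal/mol, is larger than that of partner B, 5.2 kcal/mol. Set against these costs is an electronic interaction energy of -11.9 kcal/mol between the two distorted partners at the transition state at B3LYP-D3(BJ)/def2-SVP in the gas phase. The geometry level itself gives a barrier of 4.7 kcal/mol in electronic energy above the separated molecules at B3LYP-D3(BJ)/def2-SVP in the gas phase. The whole addition comes with a reaction energy of -67.1 kcal/mol in electronic energy between the separate, relaxed molecules of the two sides at ωB97M-V/def2-TZVP//B3LYP-D3(BJ)/def2-SVP in the gas phase. The number to remember is a barrier of 7.8 kcal/mol in electronic energy above the separated molecules at ωB97M-V/def2-TZVP//B3LYP-D3(BJ)/def2-SVP in the gas phase. Against that value, the blind forecast of 7.0 kcal/mol for the barrier in electronic energy above the separated molecules at ωB97M-V/def2-TZVP//B3LYP-D3(BJ)/def2-SVP in the gas phase lies 0.8 kcal/mol under the calculated value and counts as a hit.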